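The forecaster thought of a ring on seeing this drawing: `Clc1ccc([N:3]=[N+:9]=[N-:4])cc1.C[C:2]#[C:1]Br>>C[c:2]1[n:4][n:9][n:3](-c2ccc(Cl)cc2)[c:1]1Br`. Read it with me, atom by atom, before anything is computed. On the left you have a chlorinated benzene ring carrying three nitrogens in a row: N3 on the ring, then N9, then N4 at the end of the chain. Beside it stands a small alkyne, where C1 carries the bromine and C2 carries the methyl group. On the right, those five atoms sit in one five-membered ring. N3 is now bonded to C1, N4 is bonded to C2, and the aryl ring and the bromine stand on neighbouring ring atoms. So two new bonds must form, N3-C1 and N4-C2.

The step drawn here, read from left to right, is a 1,3-dipolar cycloaddition of an azide to an alkyne. Partner A is `[N-:4]=[N+:9]=[N:3]c1ccc(Cl)cc1`, which bears N3, N4 and N9, and partner B is `C[C:2]#[C:1]Br`, which bears C1 and C2.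

What can you say about these atoms with only the drawing in front of you? The forecaster mistook N4 for the nucleophilic end of the azide and N3, with its chloroaryl group, for the electrophilic end; in an azide it is the other way round. On the alkyne the forecaster reasoned that the methyl group would make C2 somewhat electron-rich and that the bromine would make C1 the more electrophilic carbon; this is probably backwards too, since a methyl group pushes π density towards the far carbon, C1. From those premises the forecaster judged the pairing of N3 with C1 and N4 with C2 to be an imperfect electronic match.

And how high should the barrier be? The forecaster argued that this imperfect match would push the barrier up and that the bromine would pull it back down by making the alkyne a better acceptor overall.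

What about the two new bonds at the saddle point? The forecaster expected N4-C2 to be the shorter of the two because it would join the supposedly nucleophilic nitrogen to the carbon bearing the methyl group. N3-C1 should be the longer because it would join the two atoms that carry the aryl ring and the bromine. And how would the saddle point look as a whole? The forecaster pictured azide and alkyne as still largely intact and only partly bent. The forecaster concluded that the transition state would be central, roughly midway along the path.

Now let us turn to the calculation. The level is ωB97M-V/def2-TZVP//B3LYP-D3(BJ)/def2-SVP in the gas phase and the energies are given in electronic energy, unless something else is named; a barrier is counted from the separated molecules. Take the whole step first: the calculation has a reaction energy of -72.3 kcal/mol in electronic energy between the separate, relaxed molecules of the two sides at ωB97M-V/def2-TZVP//B3LYP-D3(BJ)/def2-SVP in the gas phase.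

Next come the frontier orbitals of each molecule. Partner A has the HOMO of partner A at -6.4 eV at B3LYP-D3(BJ)/def2-SVP and the LUMO of partner A at -1.3 eV at B3LYP-D3(BJ)/def2-SVP. Partner B has the HOMO of partner B at -6.9 eV at B3LYP-D3(BJ)/def2-SVP and the LUMO of partner B at 0.3 eV at B3LYP-D3(BJ)/def2-SVP. Pair them across the two molecules, and the gap from the HOMO of partner B to the LUMO of partner A at B3LYP-D3(BJ)/def2-SVP, 5.6 eV, is smaller than the gap from the HOMO of partner A to the LUMO of partner B at B3LYP-D3(BJ)/def2-SVP, 6.7 eV.

What does it cost to bend each molecule into shape for the reaction? The electronic distortion energy of partner B at B3LYP-D3(BJ)/def2-SVP in the gas phase, 11.2 kcal/mol, is smaller than that of partner A, 18.1 kcal/mol. And once the two bent molecules meet? The 18.1 kcal/mol of electronic energy to distort partner A, the 11.2 kcal/mol of electronic energy to distort partner B and the electronic interaction energy of -14.0 kcal/mol between them add up to the barrier of 15.3 kcal/mol in electronic energy above the separated molecules at B3LYP-D3(BJ)/def2-SVP in the gas phase.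

How much does the height depend on the method you choose? On the geometries optimised at B3LYP-D3(BJ)/def2-SVP, the saddle point's and those of the minima on both sides, the barrier in electronic energy above the separated molecules in the gas phase comes to 15.3 kcal/mol at B3LYP-D3(BJ)/def2-SVP, 18.4 kcal/mol at B3LYP-D3(BJ)/def2-TZVP, 24.3 kcal/mol at M06-2X/def2-TZVP, 20.5 kcal/mol at ωB97X-D/def2-SVP and 21.2 kcal/mol at ωB97M-V/def2-TZVP. The blind forecast of 25.0 kcal/mol for the barrier in electronic energy above the separated molecules at ωB97M-V/def2-TZVP//B3LYP-D3(BJ)/def2-SVP in the gas phase came out 3.8 kcal/mol too high.

Now for the two new bonds, beginning with the one to C2. The optimised structure has an N4-C2 distance of 2.16 Å at the transition state. The forecast of 2.15 Å for N4-C2 came out 0.01 Å too short, which counts as a hit. On the bromine side, the computed geometry has an N3-C1 distance of 2.26 Å. The forecast of 2.30 Å for N3-C1 came out 0.04 Å too long, which counts as a hit. For scale, the ring itself has an N3-C1 distance of 1.37 Å at the product end of the path and an N4-C2 distance of 1.36 Å.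

Lengths are one ruler, and bond orders are another. The charges are IAO charges and the bond orders are of Wiberg's kind, in the IAO basis, at B3LYP-D3(BJ)/def2-SVP. The two forming bonds carry a bond order of 0.24 for N3-C1 at the transition state and a bond order of 0.29 for N4-C2. The two nitrogen-nitrogen bonds of the azide and the carbon-carbon bond of the alkyne carry a bond order of 1.42 for N3-N9, a bond order of 2.13 for N9-N4 and a bond order of 2.45 for C1-C2.

How far along is the step at its saddle point? N3-C1 has made 20% of its change in bond order, and N4-C2 has made 22% of its change in bond order. On average the two forming bonds stand at 21% of their change in bond order. At the transition state, N4-C2 and N3-C1 are about equally far along. The calculation adds a synchronicity of 0.95 at the transition state. The path has a single stage. The blind forecast that the transition state would be central does not hold: this is an early transition state.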